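`NC(=O)[CH2:6]/[CH:8]=[CH:9]\[CH:10]=[CH:2]/[CH:7]=[CH2:11]>>NC(=O)/[CH:6]=[CH:8]/[CH:9]=[CH:10]\[CH:2]=[CH:7]/[CH3:11]`

`C1CC([CH2:6]/[CH:8]=[CH:9]\[CH:10]=[CH:2]/[CH:7]=[CH2:11])C1>>C1CC(/[CH:6]=[CH:8]/[CH:9]=[CH:10]\[CH:2]=[CH:7]/[CH3:11])C1`

As drawn, from left to right, either reaction is a [1,7]-sigmatropic hydrogen shift.

Both reactions share one open chain of seven carbon atoms, running C6, C8, C9, C10, C2, C7, C11, and one hydrogen, H6, which starts on C6 and ends on C11. In each reactant the chain holds three double bonds, C8-C9, C10-C2 and C7-C11, separated by single bonds. C11 is a methylene end, and C6 is a saturated carbon bearing H6, a second hydrogen and the group that varies. H6-C11 forms and H6-C6 breaks in the same step. Along the chain, C6-C8, C9-C10 and C2-C7 each rise to a double bond, while C8-C9, C10-C2 and C7-C11 each drop to a single bond. The one group that is changed sits directly on C6, a reacting atom. In the carbamoyl member, C6 is joined to a carbonyl carbon that also bears an amino group; in the cyclobutyl member, C6 is joined to a ring carbon. That ring is saturated and has four carbon atoms. Each product is again a seven-carbon chain with three double bonds, now ending in a methyl group at C11, and C6 keeps its group and one hydrogen.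

Each structure is optimised at B3LYP-D3(BJ)/def2-SVP, and the harmonic frequencies are computed on it at the same level; either member's barrier starts from the reactant at its lowest located minimum; a gap is called only where it is larger than 1.0 kcal/mol; every barrier below is computed at B3LYP-D3(BJ)/def2-SVP in the gas phase; the zero-point-corrected energy is the electronic energy plus the zero-point energy of the harmonic vibrations.

In electronic energy the barrier is 18.9 kcal/mol for the carbamoyl member and 20.7 kcal/mol for the cyclobutyl member; the gap is 1.8 kcal/mol, and the lower barrier is the carbamoyl member's.

The carbamoyl member's barrier stands at 16.1 kcal/mol and the cyclobutyl member's at 17.9 kcal/mol in the zero-point-corrected energy, a gap of 1.8 kcal/mol with the carbamoyl member as the lower.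

The change from electronic energy to the zero-point-corrected energy moves the carbamoyl member's barrier by -2.8 kcal/mol and the cyclobutyl member's by -2.8 kcal/mol; the gap, the cyclobutyl member's barrier less the carbamoyl member's, stays at +1.8 kcal/mol: no move, to the tenth.

Across 164 counted pairs of 66 reactions in this class, a single barrier moves by a median of 2.6 kcal/mol, the gap of a pair by a median of 0.1 kcal/mol, signs left aside; eight of ten gaps keep within 0.2 kcal/mol; among the 102 pairs with a called gap in electronic energy the order is the same in the zero-point-corrected energy for 97, the other way round for none and too close to call for 5; the count holds this pair too.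

Turning to a further pair of the class, carry the gap over from electronic energy to the zero-point-corrected energy unchanged and allow 0.2 kcal/mol, which covers eight cases of ten; against a gap's 0.1 kcal/mol, a barrier's own median move is 2.6 kcal/mol: twice as much or more; these numbers leave aside how near the harmonic treatment comes to the truth.

The gap of this pair moves by 0.0 kcal/mol, which lies within the 0.2 kcal/mol of eight in ten; the order of the two holds, with the carbamoyl member the lower in electronic energy as in the zero-point-corrected energy.

How often such an estimate holds was counted on some computed cases of the class; for further cases it may hold less often.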